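What sits on the reacting atoms? The drawing can answer that much, so it comes first: `Cl/[CH:3]=[CH:7]/[CH:1]=[CH2:8].C/[CH:9]=[CH:4]/C=O>>C[C@H:9]1[C@@H:3](Cl)[CH:7]=[CH:1][CH2:8][C@@H:4]1C=O`. One partner is a chain of four carbons with two double bonds: C3 carries the chlorine, and C8 is a bare methylene end. In the other partner, C9 carries a methyl group and C4 carries a formyl group.

As drawn, from left to right, this step is a Diels-Alder reaction.

Two bonds form, C8-C4 and C3-C9, so the methylene end joins the carbon with the formyl group, the carbon with the chlorine joins the carbon with the methyl group, and a ring of six carbons closes. C1-C7 rises to a double bond. C8-C1 drops to a single bond, C7-C3 drops to a single bond, and C4-C9 drops to a single bond.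

The drawing stops there. How high is the saddle point between these two ends? One saddle point can be quoted as several numbers, so which number does the word barrier refer to? And how much does that number move when only the level of theory changes?

A number needs its terms fixed. Unless something else is named, an energy here is an electronic energy at ωB97M-V/def2-TZVP on geometries from B3LYP-D3(BJ)/def2-SVP in the gas phase and a barrier is counted from the separated molecules. On those terms, the calculation arrives at a barrier of 18.9 kcal/mol above the separated molecules, in electronic energy at ωB97M-V/def2-TZVP//B3LYP-D3(BJ)/def2-SVP in the gas phase.

Is that figure tied to one level? The test is to keep the geometries and change the level alone. On the geometries optimised at B3LYP-D3(BJ)/def2-SVP, the saddle point's and those of the minima on both sides, the barrier in electronic energy above the separated molecules in the gas phase comes to 11.9 kcal/mol at B3LYP-D3(BJ)/def2-SVP, 14.1 kcal/mol at M06-2X/6-31G(d), 20.9 kcal/mol at ωB97X-D/def2-TZVP and 18.9 kcal/mol at ωB97M-V/def2-TZVP.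

Taken against the level that produced the geometries, how large is each shift? From B3LYP-D3(BJ)/def2-SVP to M06-2X/6-31G(d)//B3LYP-D3(BJ)/def2-SVP the barrier, counted from the separated molecules, rises by 2.2 kcal/mol; both barriers are in electronic energy in the gas phase. A second comparison stands beside it: from B3LYP-D3(BJ)/def2-SVP to ωB97X-D/def2-TZVP//B3LYP-D3(BJ)/def2-SVP the barrier, counted from the separated molecules, rises by 9.0 kcal/mol; both barriers are in electronic energy in the gas phase.

One question remains: where does the step lead?

The step has a reaction energy that comes to -41.5 kcal/mol between the minima at the two ends of the path, in electronic energy at ωB97M-V/def2-TZVP//B3LYP-D3(BJ)/def2-SVP in the gas phase.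

The same path has a reaction energy that comes to -37.1 kcal/mol between the minima at the two ends of the path, in electronic energy at B3LYP-D3(BJ)/def2-SVP in the gas phase.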